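A: The bonds to make and break in `c1ccc([C:4](=[O:5])[N-:2][N+:7]#[C:1]c2ccncc2)cc1>>c1ccc(-[c:4]2[o:5][c:1](-c3ccncc3)[n:7][n:2]2)cc1` are few: C1-O5 forms, and no bond breaks outright.

B: What else has to change around that one new bond?

A: Three bonds change order as drawn. N2-C4 rises to a double bond, C4-O5 drops to a single bond, and C1-N7 drops to a double bond.

B: Walk me along the chain. Which atoms are its ends?

A: O5 is the carbonyl oxygen on C4, and C4 is joined to N2. N2 is joined to N7, and N7 to C1. That makes five atoms in an open chain, with O5 at one end and C1 at the other.

B: And the formal charges in `O=C([N-][N+]#Cc1ccncc1)c1ccccc1`?

A: N2 carries the minus and N7 the plus, and C1-N7 is drawn as a triple bond. The molecule is neutral overall.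

B: The product, `c1ccc(-[c:4]2[n:2][n:7][c:1](-c3ccncc3)[o:5]2)cc1`, bears no formal charge at any atom. Its five-membered ring holds one oxygen, two carbons and two nitrogens, with O5 between C1 and C4 and with N2 bonded to N7.

A: Curly arrows connect the two drawings: the lone pair on N2 goes into N2-C4, a pair of C4-O5 goes into C1-O5, and a pair of C1-N7 goes onto N7.

B: Do the two outer rings take part?

A: No bond of the phenyl ring or of the six-membered ring with one nitrogen stands among those that change. The phenyl ring stays on C4 and the ring with the nitrogen stays on C1. Every atom of the reactant ends up in the product, one molecule going to one molecule.

B: How high is the way across from the open chain to the ring?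

A: Each number in a solvent rests on single points at the gas-phase geometries, in electronic energy at B3LYP-D3(BJ)/def2-SVP, and is set against the gas phase; the barrier is counted from the minimum at the reactant end of the path; up to 0.5 kcal/mol counts as about the same.

B: For the closure of C1-O5 the calculation finds a barrier of 6.3 kcal/mol in the gas phase.

A: Acetonitrile raises the barrier by 1.6 kcal/mol in the conductor-like model and raises it by 1.8 kcal/mol in SMD.

B: Toluene raises the barrier by 0.9 kcal/mol in the conductor-like model and raises it by 1.5 kcal/mol in SMD.

A: In the conductor-like model the barrier comes out 0.7 kcal/mol higher in acetonitrile than in toluene.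

B: By charge is meant the IAO charge.

A: The labelled atoms are the chain O5, C4, N2, N7 and C1 as drawn, where C1-O5 forms, N2-C4 rises to a double bond, C4-O5 drops to a single bond and C1-N7 drops to a double bond.

B: The labelled atoms bear about as much charge, whatever its sign, at the transition state as at the reactant end of the path. In every 100 steps computed alike whose labelled atoms bear about as much charge, signs aside, at the transition state, acetonitrile in the conductor-like model lowers the barrier in 46, raises it in 18 and leaves it about the same in 36: this step belongs to the 18 with the higher barrier; in SMD acetonitrile raises this step's barrier.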